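I read the drawing before anything else: `C[c:5]1o[c:8](C)[cH:2][cH:7]1.FC[CH:4]=[O:3]>>C[C@:5]12O[C@:8](C)([CH:2]=[CH:7]1)[O:3][C@H:4]2CF`. The furan `C[c:5]1[cH:7][cH:2][c:8](C)o1` carries a methyl group on C5 and another on C8. Neither carbon bears a hydrogen. The partner is an aldehyde, and its carbonyl atoms C4 and O3 are the ones that react. Two bonds form: C5-C4 and C8-O3. C5 and C8 are both joined to the ring oxygen, so that oxygen ends up as a bridge. C7-C2 rises to a double bond. C4-O3, C5-C7 and C8-C2 drop to single bonds.

Now the one change. The fluoro member uses `[O:3]=[CH:4]CF`, where the carbon next to C4 bears a fluorine. The methoxymethyl member uses `COCC[CH:4]=[O:3]`, where that same carbon bears a methoxymethyl group. The varied group sits on the neighbour of C4, and C4 gains a bond in this step. The furan stays the same. Both paths are exo, and at each transition state the reacting atoms form a ring of six atoms.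

What does the change do to the barrier? The forecaster reasoned that a more electrophilic C4 should lower the barrier. It reasoned that fluorine would deplete electron density at C4 from its place one carbon away. The forecaster expected the ether oxygen two carbons from C4 to have a small effect on the carbonyl. The forecaster expected the fluoro member to have the lower barrier, and it guessed a size for the gap.

Here the level is ωB97M-V/def2-TZVP//B3LYP-D3(BJ)/def2-SVP in the gas phase, energies are told in electronic energy and a barrier is measured from the separated molecules, save where something else is named. On the direction of the effect, the blind forecast that the fluoro member would have the lower barrier holds: the barrier in electronic energy above the separated molecules at ωB97M-V/def2-TZVP//B3LYP-D3(BJ)/def2-SVP in the gas phase for the methoxymethyl member, 23.8 kcal/mol, is higher than that for the fluoro member, 18.7 kcal/mol. In the calculation, the barrier in electronic energy above the separated molecules at ωB97M-V/def2-TZVP//B3LYP-D3(BJ)/def2-SVP in the gas phase of the fluoro member lies 5.1 kcal/mol below that of the methoxymethyl member. The blind forecast of 2.5 kcal/mol for the gap by which the fluoro member would lie below the other, both barriers taken in electronic energy above the separated molecules at ωB97M-V/def2-TZVP//B3LYP-D3(BJ)/def2-SVP in the gas phase, came out 2.6 kcal/mol too small.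

I have the energies, and I move on to the transition states. I take them bond by bond. The charges are IAO charges and the bond orders are of Wiberg's kind, in the IAO basis, at B3LYP-D3(BJ)/def2-SVP. The varied group stands beside C4. The bond I ask about is C5-C4, then C8-O3. C5-C4 is further along than C8-O3 at the transition state of the fluoro member. I turn to the methoxymethyl member: at the transition state of the methoxymethyl member, C8-O3 is less advanced than C5-C4. Now I place the saddle point on the path. The transition state is central in both members.

What of the charges and the spread of bond progress? The two members are about the same in the mean share of their change in bond order that the two forming bonds have made, the charge on C5, the charge on C8, the charge on C4, the charge on O3 and the synchronicity, all at the transition state.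

Where does each step end? Here the calculation says that the reaction energy in electronic energy between the separate, relaxed molecules of the two sides at ωB97M-V/def2-TZVP//B3LYP-D3(BJ)/def2-SVP in the gas phase for the fluoro member, -4.9 kcal/mol, is lower than that for the methoxymethyl member, -2.0 kcal/mol. One check on the barriers remains: the barrier in electronic energy above the separated molecules at B3LYP-D3(BJ)/def2-SVP in the gas phase for the fluoro member, 16.1 kcal/mol, is lower than that for the methoxymethyl member, 22.6 kcal/mol.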